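`[N-:8]=[N+:4]=[O:5].CC(=O)c1ccc(C[C:6]#[CH:3])cc1`

Let us stand at the board and read the drawing. C3 carries one hydrogen and is bonded to C6 by a triple bond. C6 carries a methylene group, and that methylene links the alkyne to a benzene ring with an acetyl group in the para position. The other partner is a chain of three atoms, N8, N4 and O5, with a negative formal charge on N8, a positive one on N4 and none drawn on O5.

Written out, the step is `[N-:8]=[N+:4]=[O:5].CC(=O)c1ccc(C[C:6]#[CH:3])cc1>>CC(=O)c1ccc(C[c:6]2[o:5][n:4][n:8][cH:3]2)cc1`.

As drawn, from left to right, this step is a 1,3-dipolar cycloaddition of nitrous oxide to an alkyne.

Two bonds form: O5-C6 at the alkyne carbon that bears the methylene, and N8-C3 at the alkyne carbon that bears the hydrogen. The product is drawn with a five-membered ring of C6, O5, N4, N8 and C3, and the methylene on C6 still ties it to the benzene ring. At the saddle point the reacting atoms form a ring of five atoms.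

We have that saddle point, and the minima on both sides of it, optimised at B3LYP-D3(BJ)/def2-SVP. Every other level we take up here is a single point on those geometries. Two questions stand on the board. How high is the barrier at each level? And how far does each number lie from the one at the geometry's own level?

Before we write an energy down, unless something else is named, barriers are counted from the complex of the two partners and given in electronic energy, in the gas phase, at B3LYP-D3(BJ)/def2-SVP. The calculation gives a barrier that comes to 27.6 kcal/mol above the complex of the two partners, in electronic energy at B3LYP-D3(BJ)/def2-SVP in the gas phase. Next on the board we write a barrier that comes to 25.6 kcal/mol above the complex of the two partners, in electronic energy at B3LYP/6-31G(d)//B3LYP-D3(BJ)/def2-SVP in the gas phase. The line beneath it carries a barrier that comes to 29.4 kcal/mol above the complex of the two partners, in electronic energy at B3LYP-D3(BJ)/def2-TZVP//B3LYP-D3(BJ)/def2-SVP in the gas phase. The last line of this column holds a barrier that comes to 32.4 kcal/mol above the complex of the two partners, in electronic energy at ωB97X-D/6-311+G(d,p)//B3LYP-D3(BJ)/def2-SVP in the gas phase.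

Now the two ends of the path, in a column of their own. We start this column with a -41.1 kcal/mol reaction energy between the minima at the two ends of the path, in electronic energy at B3LYP-D3(BJ)/def2-SVP in the gas phase. Beneath it stands a -46.2 kcal/mol reaction energy between the minima at the two ends of the path, in electronic energy at B3LYP/6-31G(d)//B3LYP-D3(BJ)/def2-SVP in the gas phase. The next line carries a -37.0 kcal/mol reaction energy between the minima at the two ends of the path, in electronic energy at B3LYP-D3(BJ)/def2-TZVP//B3LYP-D3(BJ)/def2-SVP in the gas phase. The column closes with a -41.6 kcal/mol reaction energy between the minima at the two ends of the path, in electronic energy at ωB97X-D/6-311+G(d,p)//B3LYP-D3(BJ)/def2-SVP in the gas phase.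

We come back to the barriers for the second question, taking the levels in the same order. With B3LYP-D3(BJ)/def2-SVP as the reference, B3LYP/6-31G(d)//B3LYP-D3(BJ)/def2-SVP gives a barrier, counted from the complex of the two partners, that is 2.0 kcal/mol lower, in electronic energy in the gas phase. On the next line, with B3LYP-D3(BJ)/def2-SVP as the reference, B3LYP-D3(BJ)/def2-TZVP//B3LYP-D3(BJ)/def2-SVP gives a barrier, counted from the complex of the two partners, that is 1.8 kcal/mol higher, in electronic energy in the gas phase. And on the last line, with B3LYP-D3(BJ)/def2-SVP as the reference, ωB97X-D/6-311+G(d,p)//B3LYP-D3(BJ)/def2-SVP gives a barrier, counted from the complex of the two partners, that is 4.8 kcal/mol higher, in electronic energy in the gas phase.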